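`CC[C:2]1=[CH:7][C:8](=O)[C@H:4]1[Si](C)(C)C`

Ethyl sits on C2. Trimethylsilyl and one hydrogen sit on C4. C7 carries one hydrogen, and C8 is the carbonyl carbon. The ring as drawn has four members. Here is the step: `CC[C:2]1=[CH:7][C:8](=O)[C@H:4]1[Si](C)(C)C>>CC/[C:2]([CH:7]=[C:8]=O)=[CH:4]/[Si](C)(C)C`.

The step drawn here, read from left to right, is an electrocyclic ring opening of a cyclobutenone to a vinylketene.

I read the changes off next. C8-C4 breaks. C2-C4 rises to a double bond. C8-C7 rises to a double bond. C7-C2 drops to a single bond. C8 keeps its oxygen and ends as the ketene carbon.

How high should the climb be? The forecaster pictured C4 twisting as the ring opens. It reasoned that the silyl group must turn inward, toward the forming ketene. It expected that inward turn to cost energy. It thought the silicon-carbon antibonding orbitals might soften the penalty. The forecaster judged the ethyl group on C2 a spectator. It expected a barrier above that of the unsubstituted cyclobutenone.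

And where should the step end? The forecaster argued that opening the ring would roughly balance the lost enone conjugation and the new ketene. It expected contact between the inward silyl group and the ketene chain to push the product slightly further up. A mildly endothermic step should result.

Time to commit to a convention. What follows is electronic energy at ωB97M-V/def2-TZVP on geometries from B3LYP-D3(BJ)/def2-SVP in the gas phase wherever nothing else is named, with each barrier counted from the reactant at its lowest located minimum.

I take the barrier now. The calculation arrives at a barrier in electronic energy above the reactant at its lowest located minimum at ωB97M-V/def2-TZVP//B3LYP-D3(BJ)/def2-SVP in the gas phase that comes to 24.8 kcal/mol. The blind forecast of 30.0 kcal/mol for the barrier in electronic energy above the reactant at its lowest located minimum at ωB97M-V/def2-TZVP//B3LYP-D3(BJ)/def2-SVP in the gas phase came out 5.2 kcal/mol too high.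

From where do I count? The reactant end of the path is a starting point of its own. I write down a barrier in electronic energy above the minimum at the reactant end of the path at ωB97M-V/def2-TZVP//B3LYP-D3(BJ)/def2-SVP in the gas phase that comes to 24.8 kcal/mol.

Next I keep the structures and change the level. With the saddle point and the minima on both sides kept as optimised at B3LYP-D3(BJ)/def2-SVP, the barrier in electronic energy above the reactant at its lowest located minimum in the gas phase comes to 22.5 kcal/mol at B3LYP-D3(BJ)/def2-SVP, 25.0 kcal/mol at M06-2X/6-311+G(d,p), 25.7 kcal/mol at PBE0-D3(BJ)/def2-SVP, 28.2 kcal/mol at ωB97X-D/def2-SVP and 24.8 kcal/mol at ωB97M-V/def2-TZVP.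

Now I take each gap to the geometry's own level, one at a time. Going from B3LYP-D3(BJ)/def2-SVP to M06-2X/6-311+G(d,p)//B3LYP-D3(BJ)/def2-SVP, in electronic energy in the gas phase, raises the barrier, counted from the reactant at its lowest located minimum, by 2.5 kcal/mol. I move on: going from B3LYP-D3(BJ)/def2-SVP to PBE0-D3(BJ)/def2-SVP//B3LYP-D3(BJ)/def2-SVP, in electronic energy in the gas phase, raises the barrier, counted from the reactant at its lowest located minimum, by 3.2 kcal/mol. Last on my list, going from B3LYP-D3(BJ)/def2-SVP to ωB97X-D/def2-SVP//B3LYP-D3(BJ)/def2-SVP, in electronic energy in the gas phase, raises the barrier, counted from the reactant at its lowest located minimum, by 5.7 kcal/mol.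

Where does the step lead? I write a reaction energy of 4.1 kcal/mol in electronic energy between the minima at the two ends of the path at ωB97M-V/def2-TZVP//B3LYP-D3(BJ)/def2-SVP in the gas phase. I add a reaction energy of 2.2 kcal/mol in electronic energy between the minima at the two ends of the path at B3LYP-D3(BJ)/def2-SVP in the gas phase. I also note a reaction energy of 2.1 kcal/mol in electronic energy between the separate, relaxed molecules of the two sides at ωB97M-V/def2-TZVP//B3LYP-D3(BJ)/def2-SVP in the gas phase. The blind forecast of 4.0 kcal/mol for the reaction energy in electronic energy between the separate, relaxed molecules of the two sides at ωB97M-V/def2-TZVP//B3LYP-D3(BJ)/def2-SVP in the gas phase came out 1.9 kcal/mol too high, which counts as a hit.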